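`FC(F)(F)[C:5]1=[C:1](C(F)(F)F)[C@@H:8]2O[C@H:2]1[CH:3]=[CH:7]2>>FC(F)(F)[C:5]#[C:1]C(F)(F)F.o1[cH:8][cH:7][cH:3][cH:2]1`

`FC(F)(F)[C:5]1=[C:1](C(F)(F)F)[C@@:8]2(c3ccncc3)O[C@@H:2]1[CH:3]=[CH:7]2>>FC(F)(F)[C:5]#[C:1]C(F)(F)F.c1cc(-[c:8]2o[cH:2][cH:3][cH:7]2)ccn1`

The two reactions drawn here belong to one class: read from left to right, each is a retro-Diels-Alder loss of an alkyne from a 7-oxanorbornadiene to a furan.

What stays the same in both the hydrogen member and the 4-pyridyl member is the bicyclic core. Six carbons, C8, C1, C5, C2, C3 and C7, make up a six-membered ring, and one oxygen links C8 to C2 as a one-atom bridge. That makes C8 and C2 the two bridgeheads. C1 and C5 share a double bond, and each carries a trifluoromethyl group. C3 and C7 share the other double bond, and each carries a hydrogen. C2 carries a hydrogen in both members too.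

Reading left to right, C8-C1 and C2-C5 break, and no bond forms between atoms that were apart. C5-C1 rises to a triple bond, C8-C7 and C3-C2 each rise to a double bond, and C7-C3 drops to a single bond.

The one group that changes is on C8: a hydrogen in the hydrogen member, and in the 4-pyridyl member a pyridine ring attached through the carbon opposite its nitrogen. It stands directly on a reacting atom, one that loses its bond to C1.

Products: both members release the same alkyne, C1 and C5 with their two trifluoromethyl groups. The five-membered ring left behind is furan in the hydrogen member, and in the 4-pyridyl member a furan with the pyridine ring on C8, next to the oxygen.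

Every barrier below is computed at B3LYP-D3(BJ)/def2-SVP in the gas phase; no lower barrier is named where the two lie within 1.0 kcal/mol; either member's barrier starts from the reactant at its lowest located minimum; no structure is optimised anew for the other kind of energy: geometries and harmonic frequencies are those of B3LYP-D3(BJ)/def2-SVP; 298.15 K and 1 atm, ideal gas, are the conditions of the free energies.

The hydrogen member's barrier stands at 32.3 kcal/mol and the 4-pyridyl member's at 28.8 kcal/mol in electronic energy: the 4-pyridyl member has the lower barrier, by 3.5 kcal/mol.

The hydrogen member comes to a barrier of 29.6 kcal/mol in free energy, the 4-pyridyl member to one of 26.0 kcal/mol; the gap is 3.6 kcal/mol, and the lower barrier is the 4-pyridyl member's.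

The change from electronic energy to free energy moves the hydrogen member's barrier by -2.7 kcal/mol and the 4-pyridyl member's by -2.8 kcal/mol; taken as the 4-pyridyl member's barrier less the hydrogen member's, the gap is -3.5 kcal/mol in electronic energy and -3.6 kcal/mol in free energy, a move of 0.1 kcal/mol.

Among 202 counted pairs that 157 reactions of the class form, barriers move by 3.7 kcal/mol in the median, gaps by 0.2 kcal/mol, each taken without its sign; in eight of ten pairs the gap moves by 0.5 kcal/mol at most; counted over the 95 pairs whose gap is called in electronic energy: the same order in free energy in 82, the other order in none, too close to call in 13; the count takes in this pair too.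

Should a further pair of this class come up, what the gap is in electronic energy serves as the estimate in free energy, and eight of ten stay within 0.5 kcal/mol of that; a barrier by itself moves by 3.7 kcal/mol in the median, at least twice as far as a gap (0.2 kcal/mol); none of these numbers says how accurate the harmonic treatment is.

With 0.1 kcal/mol, the move of this pair's gap lies within the allowance of 0.5 kcal/mol; the 4-pyridyl member has the lower barrier in electronic energy and in free energy alike: the order holds.

How often such an estimate holds was counted on some computed cases of the class; for further cases it may hold less often.

Outside that comparison, on the same geometries, the more reliable ωB97M-V/def2-TZVP gives electronic barriers of 37.9 kcal/mol for the hydrogen member and 35.9 kcal/mol for the 4-pyridyl member.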